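I start with what is drawn. One partner is `[Cl:2][C:3][Cl:1]`: a carbon, C3, that carries two chlorine atoms, Cl1 and Cl2, and nothing else. The other is `CC[C:4]#[C:6]C(=O)OC`: a triple bond between C4 and C6. C4 bears an ethyl group. C6 bears a methyl ester group. The product is `CC[C:4]1=[C:6](C(=O)OC)[C:3]1([Cl:2])[Cl:1]`, a three-membered ring made of C3, C4 and C6, with both chlorine atoms still on C3.

I list the bonds. C3-C4 forms. C3-C6 forms. C4-C6 is drawn triple on the left and double on the right. That is the whole step as drawn.

Now the expectations, before any number. The forecaster reasoned that the carbon of the first partner seeks electrons from the triple bond. It reasoned, mistakenly, that the ethyl group should make C4 the richer end, and that the ester group should make C6 the poorer one; in fact the ester group makes the far carbon, C4, the poorer end. On that mistaken premise, C3 was expected to engage C4 before C6. The forecaster pictured one transition state, yet a path that should fall into two phases, with ring closure to C6 expected as the second. It thought that the ester group would make the triple bond a weaker partner, so a real barrier was expected. The forecaster argued that the release of energy should place the transition state early.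

I need conventions before I walk the path. On energies: what follows is electronic energy at B3LYP-D3(BJ)/def2-SVP in the gas phase wherever nothing else is named, with each barrier counted from the complex of the two partners. On bonds: by bond order is meant the Wiberg bond order in the IAO basis.

I go to the top of the climb and look at the two new contacts of C3. There, 22% into the stretch of the path in which the bonds change, the electronic energy at B3LYP-D3(BJ)/def2-SVP in the gas phase stands at 2.4 kcal/mol above the complex of the two partners; C3-C4 is 2.24 Å long (bond order 0.23), C3-C6 is 2.59 Å long (0.19). Where is the transition state on this stretch? It is this very point: the transition state lies at 22% of the stretch of the path in which the bonds change. For the two contacts against each other, at the transition state, C3-C4 and C3-C6 are about equally far along.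

How high is the climb? The path's own answer is a barrier of 2.4 kcal/mol in electronic energy above the complex of the two partners at B3LYP-D3(BJ)/def2-SVP in the gas phase. On the same geometries, the second level yields a barrier of 5.0 kcal/mol in electronic energy above the complex of the two partners at ωB97M-V/def2-TZVP//B3LYP-D3(BJ)/def2-SVP in the gas phase. On the height, the blind forecast of 12.0 kcal/mol for the barrier in electronic energy above the complex of the two partners at B3LYP-D3(BJ)/def2-SVP in the gas phase was 9.6 kcal/mol too high. The blind forecast that the transition state would be early holds: judged by how far the bond changes have come, the transition state is early.

I move on past the top. What to watch next is again the pair of distances from C3, and the energy beside them. Further along, 51% into the stretch of the path in which the bonds change, the electronic energy at B3LYP-D3(BJ)/def2-SVP in the gas phase stands at 10.3 kcal/mol below the complex of the two partners; C3-C4 is 1.71 Å long (bond order 0.78), C3-C6 is 2.30 Å long (0.50).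

Each new bond has its own midpoint, and I note both. C3-C4 is half changed at 38% of the stretch of the path in which the bonds change. C3-C6 is half changed at 53% of that stretch. As to the sequence, the blind forecast that C3-C4 would change before C3-C6 along the path has the numbers leaning for it: they put C3-C4 ahead, though not by enough on every measure for a firm call. Concerning the number of phases in the path, the forecast that the path would run in two stages does not hold: the path has a single stage.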